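Look first at what the forecaster could see, and at what it could not. It could see the structures, the bonds that change, the level and the medium. It could see no number of the calculation. Here is the step, with its labels, so that you stand where it stood: `CC(C)(C)O/[CH:7]=[CH:8]\[CH2:5][O:9][C:1]#[N:4]>>CC(C)(C)O[C@H:7]([CH:8]=[CH2:5])[N:4]=[C:1]=[O:9]`.

Read the left side with me. A tert-butoxy group stands on C7, and C7 is double-bonded to C8. C8 is joined to the methylene carbon C5, and C5 carries O9. O9 is bonded to the cyano carbon C1, which is triple-bonded to N4. Now the right side. N4 is bonded to C7, C1 stands between N4 and O9, and C8 and C5 are double-bonded.

The step drawn here, read from left to right, is a [3,3]-sigmatropic rearrangement of an allylic cyanate or thiocyanate to an isocyanate or isothiocyanate.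

Which bonds must change? N4-C7 forms and O9-C5 breaks. C5-C8 rises to a double bond, C8-C7 drops to a single bond, N4-C1 drops to a double bond, and C1-O9 rises to a double bond. Walk around C7, C8, C5, O9, C1 and N4, and you have a ring of six reacting atoms.

What would you guess from that alone? The forecaster reasoned that the isocyanate should be much more stable than the cyanate. It concluded that so favourable a change should keep the transition state from being late. The forecaster argued that the breaking bond should run ahead of the forming bond. It reasoned that the allyl fragment would carry partial positive charge, and that the tert-butoxy group on C7 would stabilize that charge. The forecaster expected O9-C5 to be stretched well past a normal single bond. It expected N4-C7 to be still long at that point. The forecaster thought that allyl cyanates should rearrange readily, and that the tert-butoxy group should lower the barrier further. The forecaster concluded that a stretched O9-C5 and a long N4-C7 should balance out to a central transition state.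

Now to the calculation. What follows is free energy (low modes after Grimme, 1 M) at B3LYP-D3(BJ)/def2-SVP in the gas phase, with each barrier counted from the minimum at the reactant end of the path, wherever nothing else is named.

Take the whole step from end to end: it has a reaction energy that comes to -24.9 kcal/mol between the minima at the two ends of the path, in free energy (low modes after Grimme, 1 M) at B3LYP-D3(BJ)/def2-SVP in the gas phase.

And how high is the climb from the cyanate? The computed path has a barrier of 8.8 kcal/mol above the minimum at the reactant end of the path, in free energy (low modes after Grimme, 1 M) at B3LYP-D3(BJ)/def2-SVP in the gas phase. The blind forecast of 19.5 kcal/mol for the barrier in free energy (low modes after Grimme, 1 M) above the minimum at the reactant end of the path at B3LYP-D3(BJ)/def2-SVP in the gas phase proved 10.7 kcal/mol too high.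

Where do the two changing bonds stand at the top of that climb? Take the breaking bond: the path starts with O9-C5 measuring 1.49 Å at the reactant end of the path and passes the saddle point with O9-C5 measuring 2.02 Å at the transition state. The forecast of 1.98 Å for O9-C5 proved 0.04 Å too short, which counts as a hit.

What about the forming bond? The optimised structures give N4-C7 measuring 1.46 Å at the product end of the path and N4-C7 measuring 2.75 Å at the transition state. The forecast of 2.30 Å for N4-C7 proved 0.45 Å too short.

Lengths are one measure, and you can also count electrons between the atoms. The charges are IAO charges and the bond orders are of Wiberg's kind, in the IAO basis. The saddle point has an N4-C7 bond order of 0.07 at the transition state and an O9-C5 bond order of 0.35. Along the carbon chain you find a C5-C8 bond order of 1.42 and a C8-C7 bond order of 1.44. In the cyanate group you find a C1-O9 bond order of 1.47 and an N4-C1 bond order of 2.46.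

How far has each bond come, then? N4-C7 has made 7% of its change in bond order, and O9-C5 has made 58% of its change in bond order. The two forming and breaking bonds have made 33% of their change in bond order on average. The path runs in one stage. Along the path O9-C5 changes before N4-C7. The blind forecast that the transition state would be central does not hold: this is an early transition state.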